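Question: how high is the barrier of this step at each level of theory, and how far does each value lie from the value at the level of the geometry?

On the left of `CO[C:9]([CH:7]=[CH2:1])=[CH2:3].Clc1ccccc1[CH:6]=[O:4]>>CO[C:9]1=[CH:7][CH2:1][O:4][C@H:6](c2ccccc2Cl)[CH2:3]1`, C9 carries a methoxy group and is bonded to C3, a methylene end, and to C7, which is bonded in turn to C1, the second methylene end. C6 is an aldehyde carbon with O4 as its oxygen, and it carries a phenyl ring with a chlorine atom on the ring carbon next to the point of attachment. The two new bonds are C3-C6 and C1-O4. C3-C9, C7-C1 and C6-O4 each drop to a single bond, and C9-C7 rises to a double bond. The product ring has six members, holds O4 and keeps the methoxy group on C9.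

The step drawn here, read from left to right, is a hetero-Diels-Alder reaction of a diene with a heterodienophile.

At the saddle point the reacting atoms form a ring of six atoms, and the shape is endo. The saddle point and the minima on both sides were optimised at B3LYP-D3(BJ)/def2-SVP in the gas phase, and every other level here is a single point on those geometries. What height does the geometry's own level assign to the step? What do the other levels assign to it, and how far from the first value does each one lie?

Energies are given in electronic energy at B3LYP-D3(BJ)/def2-SVP in the gas phase and a barrier is counted from the separated molecules, unless something else is named. The geometry's own level yields a barrier that comes to 14.1 kcal/mol in electronic energy above the separated molecules at B3LYP-D3(BJ)/def2-SVP in the gas phase.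

Two single points change the basis set alone. The first of them yields a barrier that comes to 13.6 kcal/mol in electronic energy above the separated molecules at B3LYP-D3(BJ)/6-31G(d)//B3LYP-D3(BJ)/def2-SVP in the gas phase. The second brings a barrier that comes to 18.4 kcal/mol in electronic energy above the separated molecules at B3LYP-D3(BJ)/def2-TZVP//B3LYP-D3(BJ)/def2-SVP in the gas phase. A third single point keeps the basis set of the geometry's own level and changes the functional, and it brings a barrier that comes to 11.6 kcal/mol in electronic energy above the separated molecules at PBE0-D3(BJ)/def2-SVP//B3LYP-D3(BJ)/def2-SVP in the gas phase. The remaining two levels change both parts of the name. One of them gives a barrier that comes to 18.1 kcal/mol in electronic energy above the separated molecules at M06-2X/6-311+G(d,p)//B3LYP-D3(BJ)/def2-SVP in the gas phase. The other gives a barrier that comes to 18.7 kcal/mol in electronic energy above the separated molecules at ωB97X-D/6-311+G(d,p)//B3LYP-D3(BJ)/def2-SVP in the gas phase.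

What of the two ends of the step? The geometry's own level has a reaction energy that comes to -25.5 kcal/mol in electronic energy between the separate, relaxed molecules of the two sides at B3LYP-D3(BJ)/def2-SVP in the gas phase. The first change of basis set yields a reaction energy that comes to -25.3 kcal/mol in electronic energy between the separate, relaxed molecules of the two sides at B3LYP-D3(BJ)/6-31G(d)//B3LYP-D3(BJ)/def2-SVP in the gas phase. The second brings a reaction energy that comes to -19.0 kcal/mol in electronic energy between the separate, relaxed molecules of the two sides at B3LYP-D3(BJ)/def2-TZVP//B3LYP-D3(BJ)/def2-SVP in the gas phase. The change of functional brings a reaction energy that comes to -34.4 kcal/mol in electronic energy between the separate, relaxed molecules of the two sides at PBE0-D3(BJ)/def2-SVP//B3LYP-D3(BJ)/def2-SVP in the gas phase. The remaining two levels give a reaction energy that comes to -28.0 kcal/mol in electronic energy between the separate, relaxed molecules of the two sides at M06-2X/6-311+G(d,p)//B3LYP-D3(BJ)/def2-SVP in the gas phase and a reaction energy that comes to -26.3 kcal/mol in electronic energy between the separate, relaxed molecules of the two sides at ωB97X-D/6-311+G(d,p)//B3LYP-D3(BJ)/def2-SVP in the gas phase.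

That leaves the distance of each barrier from the first value, with the levels taken in the same order. For the first basis set, going from B3LYP-D3(BJ)/def2-SVP to B3LYP-D3(BJ)/6-31G(d)//B3LYP-D3(BJ)/def2-SVP, in electronic energy in the gas phase, moves the barrier, counted from the separated molecules, by 0.5 kcal/mol: the two values count as about the same. For the second basis set, going from B3LYP-D3(BJ)/def2-SVP to B3LYP-D3(BJ)/def2-TZVP//B3LYP-D3(BJ)/def2-SVP, in electronic energy in the gas phase, raises the barrier, counted from the separated molecules, by 4.3 kcal/mol. As for the change of functional, going from B3LYP-D3(BJ)/def2-SVP to PBE0-D3(BJ)/def2-SVP//B3LYP-D3(BJ)/def2-SVP, in electronic energy in the gas phase, lowers the barrier, counted from the separated molecules, by 2.5 kcal/mol. Of the remaining two levels, going from B3LYP-D3(BJ)/def2-SVP to M06-2X/6-311+G(d,p)//B3LYP-D3(BJ)/def2-SVP, in electronic energy in the gas phase, raises the barrier, counted from the separated molecules, by 4.0 kcal/mol. Finally, going from B3LYP-D3(BJ)/def2-SVP to ωB97X-D/6-311+G(d,p)//B3LYP-D3(BJ)/def2-SVP, in electronic energy in the gas phase, raises the barrier, counted from the separated molecules, by 4.6 kcal/mol.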